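Question: in `[H]/N=[CH:5]\[C:7](C)(C)[C:1](O)=[O:9]>>[H]/N=[CH:5]\[O:9][C:1](O)=[C:7](C)C`, where C5 is bonded to C7 in the reactant and to O9 in the product, how high is the barrier, how long are the two changing bonds at the saddle point, and what does the transition state look like?

The forecaster thought of a shift of the imine carbon from the quaternary carbon to the carbonyl oxygen of the acid group, held in a ring of four atoms. The forecaster reasoned that such a ring would be geometrically awkward and electronically poorly matched, since the migrating carbon would have to bond to the departing carbon and to the incoming oxygen at once. It reasoned that the imine group could steady some partial charge on the migrating carbon, and that the two methyl groups could steady developing positive or radical character on the quaternary carbon. The cost was expected to be eased by this but to stay high. The forecaster argued that the product would give up a strong carbonyl double bond and a carbon-carbon single bond for a weaker carbon-carbon double bond and a carbon-oxygen single bond. It therefore expected the product to lie above the reactant and the transition state to look like the product. The carbon-carbon bond was expected to be substantially broken there, and the carbon-oxygen bond was expected to be fairly advanced.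

The drawn structures say this much. In the reactant `[H]/N=[CH:5]\[C:7](C)(C)[C:1](=[O:9])O`, C7 carries two methyl groups, C5 and C1. In the product `[H]/N=[CH:5]\[O:9][C:1](O)=[C:7](C)C`, C5 sits between the imine nitrogen and O9. C5-O9 forms and C7-C5 breaks. C7-C1 rises to a double bond, and C1-O9 drops to a single bond. The reacting atoms C5, C7, C1 and O9 make up a ring of four atoms at the transition state.

For the geometry of that ring, the calculation gives C5-O9 at 1.90 Å and C7-C5 at 2.33 Å at the transition state. A word on terms comes next: by bond order is meant the Wiberg bond order in the IAO basis, by charge the IAO charge, at B3LYP-D3(BJ)/def2-SVP on the data set's geometries. Within the ring the calculation gives C5-O9 with a bond order of 0.35 at the transition state and C7-C5 with a bond order of 0.20. For the two bonds that stay, it gives C7-C1 with a bond order of 1.34 and C1-O9 with a bond order of 1.19. On how far each of the forming and breaking bonds has come: C5-O9 has made 34% of its change in bond order, and C7-C5 has made 80% of its change in bond order. On the comparison of the two: C7-C5 is further along than C5-O9 at the transition state. On the average: the two forming and breaking bonds have made 57% of their change in bond order on average at the transition state. The calculation also gives a synchronicity of 0.59 at the transition state. The charges it finds in the ring are a charge of 0.20 e on C5 at the transition state, a charge of -0.08 e on C7 and a charge of -0.54 e on O9.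

Now the energies, and their convention: the level is B3LYP-D3/TZVP in the gas phase and the energies are given in electronic energy, unless something else is named; a barrier is counted from the reactant as the data set optimised it on its own. The energies are the RGD1 data set's own, at B3LYP-D3/TZVP; the set assigned the saddle point to this reaction with a trained classifier and reports no path followed from it at a DFT level; bond orders and charges are ours, at B3LYP-D3(BJ)/def2-SVP on the data set's geometries. For the forward step the calculation gives a barrier of 68.5 kcal/mol in electronic energy at B3LYP-D3/TZVP in the gas phase (above the reactant as the data set optimised it on its own). Between the two sides it gives a reaction energy of 23.7 kcal/mol in electronic energy at B3LYP-D3/TZVP in the gas phase (between the molecules of the two sides, each as the data set optimised it on its own). For the back reaction it gives a reverse barrier of 44.9 kcal/mol in electronic energy at B3LYP-D3/TZVP in the gas phase (above the product as the data set optimised it on its own).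

The verdicts go item by item. On the barrier: the blind forecast of 55.0 kcal/mol for the barrier in electronic energy at B3LYP-D3/TZVP in the gas phase (above the reactant as the data set optimised it on its own) came out 13.5 kcal/mol too low. On the forming bond: the blind forecast of 1.95 Å for C5-O9 at the transition state came out 0.05 Å too long, which counts as a hit. On the breaking bond: the forecast of 2.15 Å for C7-C5 came out 0.18 Å too short. On the look of the transition state: the blind forecast that the transition state would be late does not hold: the saddle point is central.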